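`Cc1ccc([C:1](=[CH:5]/[CH:2]=[CH2:6])/[CH:7]=[CH:9]\[CH3:8])cc1`

The methyl carbon C8 stands at one end of a seven-carbon chain and the methylene carbon C6 at the other. Between them lie C9, C7, C1, C5 and C2, and the middle atom C1 carries the methylphenyl ring. The step as drawn runs `Cc1ccc([C:1](=[CH:5]/[CH:2]=[CH2:6])/[CH:7]=[CH:9]\[CH3:8])cc1>>Cc1ccc([C:1](/[CH:5]=[CH:2]\[CH3:6])=[CH:7]/[CH:9]=[CH2:8])cc1`. The step drawn here, read from left to right, is a [1,7]-sigmatropic hydrogen shift. H8-C8 breaks and H8-C6 forms. C8-C9, C7-C1 and C5-C2 rise to double bonds, and C9-C7, C1-C5 and C2-C6 drop to single bonds.

The forecaster reasoned that the hydrogen passes across a twisted helical chain. Some conjugation should be lost as the chain twists. The forecaster expected no charge separation and no real radical character at the saddle point. The forecaster assumed that the cost of the climb would lie in that lost conjugation. The aryl group on C1 should conjugate in both reactant and transition state, and it should barely change the barrier. The forecaster reasoned that both sides were one compound with only the labels permuted, so their energies should be equal by symmetry.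

For the energies, the level is ωB97M-V/def2-TZVP//B3LYP-D3(BJ)/def2-SVP in the gas phase and the energies are given in electronic energy, unless something else is named; a barrier is counted from the reactant at its lowest located minimum. The calculation gives a 27.2 kcal/mol barrier in electronic energy above the reactant at its lowest located minimum at ωB97M-V/def2-TZVP//B3LYP-D3(BJ)/def2-SVP in the gas phase. The blind forecast of 24.0 kcal/mol for the barrier in electronic energy above the reactant at its lowest located minimum at ωB97M-V/def2-TZVP//B3LYP-D3(BJ)/def2-SVP in the gas phase came out 3.2 kcal/mol too low.

The count has a second possible start on the path itself. The same saddle point also carries a 23.6 kcal/mol barrier in electronic energy above the minimum at the reactant end of the path at ωB97M-V/def2-TZVP//B3LYP-D3(BJ)/def2-SVP in the gas phase.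

The next question is what other levels give for one fixed set of structures. On the geometries optimised at B3LYP-D3(BJ)/def2-SVP, the saddle point's and those of the minima on both sides, the barrier in electronic energy above the reactant at its lowest located minimum in the gas phase comes to 20.8 kcal/mol at B3LYP-D3(BJ)/def2-SVP, 21.9 kcal/mol at B3LYP-D3(BJ)/6-31G(d), 25.0 kcal/mol at ωB97X-D/6-311+G(d,p) and 27.2 kcal/mol at ωB97M-V/def2-TZVP. Two of these entries also come as shifts from the level of the geometry. In electronic energy in the gas phase, the change from B3LYP-D3(BJ)/def2-SVP to B3LYP-D3(BJ)/6-31G(d)//B3LYP-D3(BJ)/def2-SVP raises the barrier, counted from the reactant at its lowest located minimum, by 1.2 kcal/mol. In the same way, in electronic energy in the gas phase, the change from B3LYP-D3(BJ)/def2-SVP to ωB97X-D/6-311+G(d,p)//B3LYP-D3(BJ)/def2-SVP raises the barrier, counted from the reactant at its lowest located minimum, by 4.2 kcal/mol.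

Continuum solvent models enter last. Going from the gas phase to a conductor-like polarizable continuum model of acetonitrile at B3LYP-D3(BJ)/def2-SVP, in electronic energy, moves the barrier, counted from the reactant at its lowest located minimum, by 0.3 kcal/mol, which counts as about the same, and going from the gas phase to the SMD (solvation model based on density) continuum model of acetonitrile at B3LYP-D3(BJ)/def2-SVP, in electronic energy, moves the barrier, counted from the reactant at its lowest located minimum, by 0.1 kcal/mol, which counts as about the same. A second solvent then takes its place. Going from the gas phase to a conductor-like polarizable continuum model of toluene at B3LYP-D3(BJ)/def2-SVP, in electronic energy, moves the barrier, counted from the reactant at its lowest located minimum, by 0.2 kcal/mol, which counts as about the same, and going from the gas phase to the SMD (solvation model based on density) continuum model of toluene at B3LYP-D3(BJ)/def2-SVP, in electronic energy, moves the barrier, counted from the reactant at its lowest located minimum, by 0.2 kcal/mol, which counts as about the same.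

What remains is where the step leads. The path shows a reaction energy in electronic energy between the minima at the two ends of the path at ωB97M-V/def2-TZVP//B3LYP-D3(BJ)/def2-SVP in the gas phase that comes to 0.0 kcal/mol. The geometry's own level shows a reaction energy in electronic energy between the minima at the two ends of the path at B3LYP-D3(BJ)/def2-SVP in the gas phase that comes to 0.0 kcal/mol. The calculation also yields a reaction energy in electronic energy between the separate, relaxed molecules of the two sides at ωB97M-V/def2-TZVP//B3LYP-D3(BJ)/def2-SVP in the gas phase that comes to 0.0 kcal/mol. On the balance of the two sides, the blind forecast of 0.0 kcal/mol for the reaction energy in electronic energy between the separate, relaxed molecules of the two sides at ωB97M-V/def2-TZVP//B3LYP-D3(BJ)/def2-SVP in the gas phase came out exactly right, which counts as a hit.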